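Start with what sits at the reacting atoms, as you can read it off the drawing: `C=CC[N:3]=[N+:8]=[N-:2].Fc1ccccc1[C:7]#[CH:4]>>C=CC[n:3]1[n:8][n:2][cH:4][c:7]1-c1ccccc1F`. The step drawn here, read from left to right, is a 1,3-dipolar cycloaddition of an azide to an alkyne.

On the left you have two molecules. The azide is a chain of three nitrogens, N3, N8 and N2, and N3 carries an allyl group, a methylene joined to a vinyl end. N8 bears a formal plus charge, N2 bears a formal minus charge, and N2 carries no substituent. The alkyne has two carbons, C7 and C4. C4 is the terminal one and carries a hydrogen. C7 carries a phenyl ring, and that ring has a fluorine on the carbon next to the one bonded to C7.

Which end of the azide meets which end of the alkyne? Read the labels: N3 joins C7 and N2 joins C4, so two new bonds form, N3-C7 and N2-C4. What do you get on the right? You get a five-membered ring of N3, N8, N2, C4 and C7, with no formal charge on N8 or N2. Where do the two substituents stand? The allyl group on N3 and the fluorophenyl ring on C7 sit on neighbouring ring atoms. And the multiple bonds of the left side? C7-C4, drawn triple in the alkyne, is a ring bond on the right, and so are N3-N8 and N8-N2, drawn double in the azide.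

Every structure stays as optimised in the gas phase; a solvent model changes the energy alone; barriers are heights above the separated molecules; every barrier here is an electronic energy at B3LYP-D3(BJ)/def2-SVP. For this step a barrier of 12.6 kcal/mol in the gas phase stands beside one of 14.5 kcal/mol in a conductor-like polarizable continuum model of acetonitrile: a change of +1.9 kcal/mol. Among the steps counted for the class, 486 in all, the shift of the barrier has +2.0 kcal/mol as its median and +1.0 kcal/mol to +3.1 kcal/mol as the span of eight in ten; this step is one of the counted; it lies within that span. Should a further step of the class come up, to get the barrier in the conductor-like model of acetonitrile, add 2.0 kcal/mol to the one in the gas phase, plus or minus 1.1 kcal/mol, the span's greatest distance from the median; the margin tells how well the one medium's barrier can stand in for the other's, nothing on the continuum model's accuracy; at 1.1 kcal/mol the margin is over half of the median's 2.0 kcal/mol: the rule says which way the barrier shifts rather than how far. Carried out on this step, the rule gives 12.6 kcal/mol plus 2.0 kcal/mol, that is 14.6 kcal/mol; in the conductor-like model of acetonitrile the calculation finds 14.5 kcal/mol, a distance of 0.1 kcal/mol, inside the margin; with nothing added the gap would be 1.9 kcal/mol.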